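Start with the alkyne, `Fc1ccc(C[C:7]#[CH:2])cc1`. What sits on its two carbons? C2 carries one hydrogen. C7 carries a methylene group, and that group leads to a benzene ring with a fluorine in the para position. Now look at the partner, `[N-:5]=[N+:4]=[O:6]`. It is three atoms in a row, with N4 in the middle, N5 at one end and O6 at the other. Here is what the drawing asks of the two: `[N-:5]=[N+:4]=[O:6].Fc1ccc(C[C:7]#[CH:2])cc1>>Fc1ccc(C[c:7]2[n:5][n:4][o:6][cH:2]2)cc1`.

The step drawn here, read from left to right, is a 1,3-dipolar cycloaddition of nitrous oxide to an alkyne.

Which bonds must form? There are two, O6-C2 and N5-C7. The product carries a ring of five atoms: C2, C7, N5, N4 and O6. The hydrogen stays on C2, and the methylene group stays on C7.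

What height would you put on the climb from the structures alone? The forecaster reasoned that nitrous oxide should be a sluggish dipole. It thought the molecule would have to bend and give up strong internal bonding on the way up. The forecaster judged the alkyne unactivated. It reasoned that the methylene carbon would insulate the ring from the triple bond. The forecaster concluded that low reactivity on both sides should show in a barrier above that of organic azide additions.

And the energy at the end of the path? The forecaster reasoned that two pi bonds traded for two sigma bonds should release energy. It expected the weak nitrogen-oxygen bond of the ring to give part of that back. It expected the dipole's lost stabilization to do the same. The forecaster concluded that the step should be clearly exothermic and less so than azide or nitrile oxide additions.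

Now for the numbers: what follows is electronic energy at ωB97M-V/def2-TZVP on geometries from B3LYP-D3(BJ)/def2-SVP in the gas phase, with each barrier counted from the separated molecules, wherever nothing else is named. How high is the climb? The calculation arrives at a barrier that comes to 28.2 kcal/mol above the separated molecules, in electronic energy at ωB97M-V/def2-TZVP//B3LYP-D3(BJ)/def2-SVP in the gas phase. The blind forecast of 29.0 kcal/mol for the barrier in electronic energy above the separated molecules at ωB97M-V/def2-TZVP//B3LYP-D3(BJ)/def2-SVP in the gas phase was 0.8 kcal/mol too high, which counts as a hit.

Does that number stay put when you change the level? Keep the structures and compare: with the saddle point and the minima on both sides kept as optimised at B3LYP-D3(BJ)/def2-SVP, the barrier in electronic energy above the separated molecules in the gas phase comes to 22.9 kcal/mol at B3LYP-D3(BJ)/def2-SVP, 20.8 kcal/mol at B3LYP-D3(BJ)/6-31G(d), 26.0 kcal/mol at B3LYP-D3(BJ)/def2-TZVP, 31.4 kcal/mol at M06-2X/def2-TZVP and 28.2 kcal/mol at ωB97M-V/def2-TZVP. Now take the shifts one at a time. To begin, with B3LYP-D3(BJ)/def2-SVP as the reference, B3LYP-D3(BJ)/6-31G(d)//B3LYP-D3(BJ)/def2-SVP gives a barrier, counted from the separated molecules, that is 2.1 kcal/mol lower, in electronic energy in the gas phase. Next, with B3LYP-D3(BJ)/def2-SVP as the reference, B3LYP-D3(BJ)/def2-TZVP//B3LYP-D3(BJ)/def2-SVP gives a barrier, counted from the separated molecules, that is 3.1 kcal/mol higher, in electronic energy in the gas phase. Finally, with B3LYP-D3(BJ)/def2-SVP as the reference, M06-2X/def2-TZVP//B3LYP-D3(BJ)/def2-SVP gives a barrier, counted from the separated molecules, that is 8.5 kcal/mol higher, in electronic energy in the gas phase.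

Where does the step lead? The path ends with a reaction energy of -43.2 kcal/mol between the minima at the two ends of the path, in electronic energy at ωB97M-V/def2-TZVP//B3LYP-D3(BJ)/def2-SVP in the gas phase. You also get a reaction energy of -41.1 kcal/mol between the minima at the two ends of the path, in electronic energy at B3LYP-D3(BJ)/def2-SVP in the gas phase. The calculation adds a reaction energy of -46.4 kcal/mol between the separate, relaxed molecules of the two sides, in electronic energy at ωB97M-V/def2-TZVP//B3LYP-D3(BJ)/def2-SVP in the gas phase. The blind forecast of -27.0 kcal/mol for the reaction energy in electronic energy between the separate, relaxed molecules of the two sides at ωB97M-V/def2-TZVP//B3LYP-D3(BJ)/def2-SVP in the gas phase was 19.4 kcal/mol too high.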